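`C[C:1]1=[C:6](c2ccccn2)[O:7][C:9](=[O:5])[C:8]1=[O:3]`

The reactant is a five-membered ring of C1, C6, O7, C9 and C8. C1 bears a methyl group and is double-bonded to C6. C6 carries a pyridine ring, attached through the carbon next to its nitrogen, and is also bonded to the ring oxygen O7. C9 carries the carbonyl oxygen O5 and lies between O7 and C8, while C8 carries the carbonyl oxygen O3 and closes the ring to C1, so the two carbonyl carbons are neighbours. The step as drawn is `C[C:1]1=[C:6](c2ccccn2)[O:7][C:9](=[O:5])[C:8]1=[O:3]>>C[C:1]([C:6](c1ccccn1)=[O:7])=[C:8]=[O:3].[C-:9]#[O+:5]`.

As drawn, from left to right, this step is a loss of carbon monoxide from a furan-2,3-dione to an alpha-oxoketene.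

Two bonds break, O7-C9 and C9-C8, so C9 leaves with O5 as carbon monoxide. C8 stays on C1 as the ketene carbon, and C6 ends as a ketone carbon with O7.

The forecaster reasoned that a bond between two carbonyl carbons would be weak, and that C9-C8 should stretch first. The forecaster thought that the pyridine ring and the methyl group would lower the barrier somewhat. It reasoned that carbon monoxide would gain its triple bond only late, and it pictured a partly diradical-like transition state. For the overall energy, the forecaster reasoned that the ketene would cost energy, and that the strong triple bond of carbon monoxide and the loss of the adjacent dicarbonyl arrangement would offset it. It concluded that the step would be mildly uphill.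

Unless something else is named, an energy here is an electronic energy at ωB97M-V/def2-TZVP on geometries from B3LYP-D3(BJ)/def2-SVP in the gas phase, and a barrier is counted from the reactant at its lowest located minimum. For this step the calculation finds a 34.1 kcal/mol barrier in electronic energy above the reactant at its lowest located minimum at ωB97M-V/def2-TZVP//B3LYP-D3(BJ)/def2-SVP in the gas phase. The blind forecast of 30.0 kcal/mol for the barrier in electronic energy above the reactant at its lowest located minimum at ωB97M-V/def2-TZVP//B3LYP-D3(BJ)/def2-SVP in the gas phase came out 4.1 kcal/mol too low.

The same saddle point can be quoted in other kinds of energy. The first correction brings a 31.4 kcal/mol barrier in electronic energy with zero-point energy above the reactant at its lowest located minimum at ωB97M-V/def2-TZVP//B3LYP-D3(BJ)/def2-SVP in the gas phase. Next comes a 32.1 kcal/mol barrier in enthalpy above the reactant at its lowest located minimum at ωB97M-V/def2-TZVP//B3LYP-D3(BJ)/def2-SVP in the gas phase. The series continues with a 29.9 kcal/mol barrier in free energy (harmonic, 1 atm) above the reactant at its lowest located minimum at ωB97M-V/def2-TZVP//B3LYP-D3(BJ)/def2-SVP in the gas phase. A different handling of the soft vibrations yields a 30.6 kcal/mol barrier in free energy (low modes after Grimme, 1 atm) above the reactant at its lowest located minimum at ωB97M-V/def2-TZVP//B3LYP-D3(BJ)/def2-SVP in the gas phase.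

The standard state of a free energy names the reference at which each species is taken, a gas at a fixed pressure or a dissolved species at a fixed concentration. With a concentration as reference, the calculation arrives at a 29.9 kcal/mol barrier in free energy (harmonic, 1 M) above the reactant at its lowest located minimum at ωB97M-V/def2-TZVP//B3LYP-D3(BJ)/def2-SVP in the gas phase, and beside it stands a 30.6 kcal/mol barrier in free energy (low modes after Grimme, 1 M) above the reactant at its lowest located minimum at ωB97M-V/def2-TZVP//B3LYP-D3(BJ)/def2-SVP in the gas phase.

The count can also start at the reactant end of the path itself. From that end the computed value is a 34.1 kcal/mol barrier in electronic energy above the minimum at the reactant end of the path at ωB97M-V/def2-TZVP//B3LYP-D3(BJ)/def2-SVP in the gas phase.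

Where does the step lead? The path ends with a reaction energy in electronic energy between the minima at the two ends of the path at ωB97M-V/def2-TZVP//B3LYP-D3(BJ)/def2-SVP in the gas phase that comes to 16.7 kcal/mol. The geometry method supplies a reaction energy in electronic energy between the minima at the two ends of the path at B3LYP-D3(BJ)/def2-SVP in the gas phase that comes to 23.8 kcal/mol. The last figure is a reaction energy in electronic energy between the separate, relaxed molecules of the two sides at ωB97M-V/def2-TZVP//B3LYP-D3(BJ)/def2-SVP in the gas phase that comes to 18.6 kcal/mol. The blind forecast of 8.0 kcal/mol for the reaction energy in electronic energy between the separate, relaxed molecules of the two sides at ωB97M-V/def2-TZVP//B3LYP-D3(BJ)/def2-SVP in the gas phase came out 10.6 kcal/mol too low.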